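`O=[N+]([O-])c1ccc([C:4]([S:2][CH2:8][CH:5]=[CH2:1])=[CH2:6])cc1`

Six atoms make up the ring in which the bonds change: C6, C4, S2, C8, C5 and C1. The step as drawn is `O=[N+]([O-])c1ccc([C:4]([S:2][CH2:8][CH:5]=[CH2:1])=[CH2:6])cc1>>O=[N+]([O-])c1ccc([C:4](=[S:2])[CH2:6][CH2:1][CH:5]=[CH2:8])cc1`. In the reactant, C4 bears the nitro-substituted benzene ring, is double-bonded to the methylene end C6 and is single-bonded to the sulfur atom S2. S2 in turn carries the allyl chain C8, C5, C1, whose double bond joins C5 and C1. As drawn, from left to right, this step is a Claisen-type [3,3]-sigmatropic rearrangement of an allyl vinyl or allyl aryl ether, sulfide or amine.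

Reading the two structures against each other gives the changes. The new bond C6-C1 forms, and S2-C8 breaks. C4-S2 rises to a double bond, and so does C8-C5. C6-C4 drops to a single bond, as does C5-C1. The product therefore has sulfur double-bonded to C4 and a chain running from C4 through C6, C1 and C5 to a double bond at C8. At the saddle point, the calculation has the ring of six atoms in a chair.

How high does that saddle point lie, and from which structure is its height counted? How does the number respond when the method changes on fixed geometries? What follows is electronic energy at ωB97M-V/def2-TZVP on geometries from B3LYP-D3(BJ)/def2-SVP in the gas phase, with each barrier counted from the reactant at its lowest located minimum, wherever nothing else is named. On that footing, the calculation arrives at a barrier that comes to 25.5 kcal/mol in electronic energy above the reactant at its lowest located minimum at ωB97M-V/def2-TZVP//B3LYP-D3(BJ)/def2-SVP in the gas phase.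

Only one molecule reacts here. The path has a start of its own, and counting from that start yields a barrier that comes to 25.5 kcal/mol in electronic energy above the minimum at the reactant end of the path at ωB97M-V/def2-TZVP//B3LYP-D3(BJ)/def2-SVP in the gas phase.

What do other methods make of the same structures? Level after level on the same structures (the saddle point and the minima on both sides, from B3LYP-D3(BJ)/def2-SVP), the barrier in electronic energy above the reactant at its lowest located minimum in the gas phase reads 18.7 kcal/mol at B3LYP-D3(BJ)/def2-SVP, 19.1 kcal/mol at B3LYP/6-31G(d), 18.7 kcal/mol at PBE0-D3(BJ)/def2-SVP, 25.7 kcal/mol at ωB97X-D/def2-TZVP and 25.5 kcal/mol at ωB97M-V/def2-TZVP. For the first of the comparisons, with B3LYP-D3(BJ)/def2-SVP as the reference, B3LYP/6-31G(d)//B3LYP-D3(BJ)/def2-SVP moves the barrier, counted from the reactant at its lowest located minimum, by no more than 0.4 kcal/mol, in electronic energy in the gas phase: the two values count as about the same. Next in line, from B3LYP-D3(BJ)/def2-SVP to PBE0-D3(BJ)/def2-SVP//B3LYP-D3(BJ)/def2-SVP the barrier, counted from the reactant at its lowest located minimum, moves by 0.0 kcal/mol: the two values count as about the same; both barriers are in electronic energy in the gas phase. Last, with B3LYP-D3(BJ)/def2-SVP as the reference, ωB97X-D/def2-TZVP//B3LYP-D3(BJ)/def2-SVP gives a barrier, counted from the reactant at its lowest located minimum, that is 7.0 kcal/mol higher, in electronic energy in the gas phase.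

Where does the step lead? The step shows a -3.9 kcal/mol reaction energy in electronic energy between the minima at the two ends of the path at B3LYP-D3(BJ)/def2-SVP in the gas phase. The path closes on a -1.6 kcal/mol reaction energy in electronic energy between the minima at the two ends of the path at ωB97M-V/def2-TZVP//B3LYP-D3(BJ)/def2-SVP in the gas phase.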